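`CC(=O)c1ccc([C@@H:9]([CH3:6])[O:2][CH:7]=[O:1])cc1`

What does this step make and break at its reacting atoms, and how does it stand within its class? C9 carries three groups besides its hydrogen: the methyl carbon C6, the ester oxygen O2 and a benzene ring with an acetyl group para to it, as drawn in `CC(=O)c1ccc([C@@H:9]([CH3:6])[O:2][CH:7]=[O:1])cc1>>CC(=O)c1ccc([CH:9]=[CH2:6])cc1.[O:2]=[CH:7][OH:1]`. As drawn, from left to right, this step is an ester pyrolysis (syn elimination of an acid from a carboxylic or carbonic ester). On the left stands a single molecule, a formate ester of a benzylic alcohol: O2 links C9 to the formyl carbon C7, and C7 bears one hydrogen and the carbonyl oxygen O1. C6 has three hydrogens, one of them named H6. C9 is a stereocentre, with its configuration drawn. On the right stand two molecules: a para-acetyl styrene, whose vinyl group is C9 and C6, and formic acid, with O2 as its carbonyl oxygen and O1 as its hydroxyl oxygen. H6-O1 is the one new bond. H6-C6 breaks, and H6 passes from C6 to O1. C9-O2 breaks as well. C6-C9 rises to a double bond, O2-C7 rises to a double bond, and C7-O1 drops to a single bond. At the transition state the reacting atoms form a ring of six atoms. Electronic energies in the gas phase are used throughout; the two levels differ in how the energy is computed, not in the structures: the geometries are those of B3LYP-D3(BJ)/def2-SVP; reaction energies are differences between the separate, relaxed molecules of the two sides. At B3LYP/def2-SVP this step's reaction energy is 14.5 kcal/mol; at B3LYP-D3(BJ)/def2-SVP it is 18.9 kcal/mol; that is a shift of +4.4 kcal/mol. In this class, with 220 steps counted, the shift has its median at +4.8 kcal/mol; +3.9 kcal/mol to +6.5 kcal/mol holds eight of ten; this step is among those counted and lies inside that span. Given a further step of the class, the estimate of the reaction energy at B3LYP-D3(BJ)/def2-SVP is the value at B3LYP/def2-SVP plus 4.8 kcal/mol; 1.7 kcal/mol is the margin (how far that span reaches from its median); such a margin covers the move from one level to the other and says nothing of the error left at the second. On this step: 14.5 kcal/mol plus 4.8 kcal/mol gives 19.3 kcal/mol; the calculation at B3LYP-D3(BJ)/def2-SVP has 18.9 kcal/mol, 0.4 kcal/mol away, inside the margin.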